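Which bonds change, atom by atom, when this carbene meets this alkyne? Let us begin with the groups at the reacting atoms, in the reaction as drawn: `[Cl:4][C:1][Cl:5].CC[C:9]#[C:3]C(=O)OC>>CC[C:9]1=[C:3](C(=O)OC)[C@:1]1([Cl:4])[Cl:5]`. As drawn, from left to right, this step is an addition of a singlet carbene to an alkyne (a cyclopropene forms). On the left stand two separate molecules. The first, `[Cl:4][C:1][Cl:5]`, is a single carbon, C1, bearing two chlorine atoms, Cl4 and Cl5, and no other substituent. The second, `CC[C:9]#[C:3]C(=O)OC`, is an open chain with a triple bond between C9 and C3. An ethyl group sits on C9. On C3 sits the ester group, a methyl ester attached through its carbonyl carbon, and the two alkyne carbons carry different groups. On the right stands one molecule, `CC[C:9]1=[C:3](C(=O)OC)[C:1]1([Cl:4])[Cl:5]`, with a three-membered ring. The ring is made of C1, C3 and C9. Two bonds are new on the product side, C1-C9 and C1-C3, and both end at the former carbene carbon. That carbon had two neighbours on the left and has four on the right: Cl4, Cl5, C3 and C9. C3 and C9 each had two neighbours in the alkyne and have three in the ring. No drawn bond is gone entirely. C9-C3 drops to a double bond, and that double bond lies in the ring. One set of geometries, optimised at B3LYP-D3(BJ)/def2-SVP, serves both levels; electronic energies in the gas phase are used throughout; a reaction energy is the difference between the separate, relaxed molecules of the two sides. The reaction energy of this step is -70.5 kcal/mol at M06-2X/def2-TZVP, -68.6 kcal/mol at ωB97M-V/def2-TZVP: a shift of +1.9 kcal/mol. Over 239 counted steps of this class, the median shift is +2.7 kcal/mol and eight of ten fall between +1.9 kcal/mol and +3.4 kcal/mol; among those counted, this step lies at the lower end of that span. For a further step of this class, the estimate of the reaction energy at ωB97M-V/def2-TZVP is the value at M06-2X/def2-TZVP plus 2.7 kcal/mol, allowing 0.8 kcal/mol (how far that span reaches from its median); the margin is on the shift between the two levels alone, not on how accurate either level is. Applied to this step, the rule turns -70.5 kcal/mol into -67.8 kcal/mol (plus 2.7 kcal/mol), where ωB97M-V/def2-TZVP gives -68.6 kcal/mol, a gap of 0.8 kcal/mol, inside the margin.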